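Which bonds have to be made and broken in `COC(OC)[C@@H:3]([C:9](C)=[O:2])[SiH:4](C)C>>COC(OC)/[CH:3]=[C:9](\C)[O:2][SiH:4](C)C`?

Si4-O2 has to be made and Si4-C3 has to be broken. As drawn, from left to right, this step is a 1,3-shift of a silyl group from carbon to oxygen.

Take the two molecules in turn, beginning on the left of the arrow. The reactant is a ketone: C9 carries a methyl group, a double bond to O2 and a single bond to C3. C3 is a stereocentre as drawn, and its four partners are C9, a hydrogen, a dimethoxymethyl group and Si4. Si4 carries a hydrogen and two methyl groups besides C3. O2 has C9 as its one partner on this side.

The product on the right of the arrow is a silyl enol ether. Si4 passes from C3 to O2, and O2 now links C9 and Si4. C9-O2 drops to a single bond. C3-C9 rises to a double bond. C3 now bears a hydrogen and the dimethoxymethyl group beside that double bond, and it is no longer a stereocentre. As drawn, the dimethoxymethyl group on C3 and the methyl group on C9 stand on the same side of the C3-C9 double bond.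

All energies are electronic energies in the gas phase; both levels are run on one set of geometries, from B3LYP-D3(BJ)/def2-SVP; a reaction energy is the difference between the reactant and the product, each at its lowest located minimum. From M06-2X/def2-TZVP to ωB97M-V/def2-TZVP this step's reaction energy goes from -8.9 kcal/mol to -6.0 kcal/mol: a shift of +2.9 kcal/mol. Among the 203 steps counted for this class, the shift has a median of +2.9 kcal/mol, eight of ten from +2.5 kcal/mol to +3.4 kcal/mol; among those counted, this step lies inside that span. For a further step of this class, the reaction energy at ωB97M-V/def2-TZVP is estimated as the one at M06-2X/def2-TZVP plus 2.9 kcal/mol; 0.5 kcal/mol is the margin, as far as that span reaches from the median; the margin is on the shift between the two levels alone, not on how accurate either level is. On this step -8.9 kcal/mol plus 2.9 kcal/mol gives -6.0 kcal/mol, which is the value computed at ωB97M-V/def2-TZVP to the tenth.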